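Here is today's step, class, and I want you to read it with me: `CO[C@@H:6]([CH2:4][CH:9]=[CH2:3])[C:5](OC)=[CH2:2]>>CO/[CH:6]=[C:5](/OC)[CH2:2][CH2:3][CH:9]=[CH2:4]`. What strikes a forecaster on seeing it? The forecaster thought at once of the methoxy group on C6. That oxygen's lone pair should stabilise any radical or cationic character at C6 as C4-C6 loosens, and that should weaken the bond.

As drawn, from left to right, this step is a Cope rearrangement.

Now read the drawing carefully, because you can get a long way without a computer. Walk along the chain of the reactant. C2 is double-bonded to C5, C5 is joined to C6, C6 to C4, C4 to C9, and C9 is double-bonded to C3. C5 carries a second methoxy group, and C6 carries the first one along with a single hydrogen. What has to change? C4-C6 breaks and C3-C2 forms. C5-C2 and C3-C9 each drop to a single bond, while C6-C5 and C9-C4 each rise to a double bond.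

What did the forecaster make of all this? The forecaster expected the methoxy group on C5 to help the transition state as well. The barrier should therefore lie below that of the unsubstituted diene. The forecaster judged the product considerably more stable than the reactant, with its new double bond between C5 and C6 carrying two oxygens. The forecaster reasoned that the step would release energy, and that the transition state should sit early, closer to the reactant. And the two key bonds? C3-C2 should still be long at the transition state, and C4-C6 should be stretched yet remain somewhat shorter.

Now let us turn to the calculation. Where do these two bonds stand at the ends of the path? The calculation has C4-C6 measuring 1.55 Å at the reactant end of the path and C3-C2 measuring 1.55 Å at the product end of the path. At the saddle point the six reacting atoms form a ring, lying roughly as in the chair form of cyclohexane. Take the forming bond there. The optimised structure has C3-C2 measuring 2.09 Å at the transition state. The forecast of 2.20 Å for C3-C2 proved 0.11 Å too long, which counts as a hit. The breaking bond comes next, with C4-C6 measuring 2.12 Å. The forecast of 2.02 Å for C4-C6 proved 0.10 Å too short, which counts as a hit.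

What motion carries the molecule over the saddle point? The structure has a single imaginary frequency of 513i cm-1. Look at how that motion is shared: C3-C2 makes up 53% of the stretching of the two forming and breaking bonds in the imaginary mode, and C4-C6 makes up 47% of the stretching of the two forming and breaking bonds in the imaginary mode.

For what comes next, by bond order is meant the Wiberg bond order in the IAO basis, by charge the IAO charge, at B3LYP-D3(BJ)/def2-SVP. Take the two bonds in play, and you find a bond order of 0.47 for C3-C2 at the transition state and a bond order of 0.43 for C4-C6. On the C9 side of the ring you see a bond order of 1.44 for C9-C4 and a bond order of 1.44 for C3-C9. On the C5 side you see a bond order of 1.32 for C6-C5 and a bond order of 1.38 for C5-C2. Along the path the bonds change in one stage. So how far has each bond come at the saddle point? C3-C2 has made 48% of its change in bond order at the transition state, and C4-C6 has made 55% of its change in bond order. On average the two forming and breaking bonds stand at 52% of their change in bond order. The blind forecast that the transition state would be early does not hold: the transition state is central.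

That leaves the energies, so let us settle the terms: here the level is ωB97X-D/def2-TZVP//B3LYP-D3(BJ)/def2-SVP in the gas phase, energies are told in electronic energy and a barrier is measured from the reactant at its lowest located minimum, save where something else is named. What separates the two ends of the step? The calculation places a 3.0 kcal/mol reaction energy in electronic energy between the reactant and the product, each at its lowest located minimum at ωB97X-D/def2-TZVP//B3LYP-D3(BJ)/def2-SVP in the gas phase there. At this level the product lies above the reactant, so the forecast that the step would release energy does not hold. Does the surrounding medium touch the climb? The barrier, counted from the reactant at its lowest located minimum, moves by 0.7 kcal/mol on the way from the gas phase into the SMD (solvation model based on density) continuum model of acetonitrile, at B3LYP-D3(BJ)/def2-SVP, in electronic energy: the two values count as about the same. For toluene, the barrier, counted from the reactant at its lowest located minimum, moves by 0.2 kcal/mol on the way from the gas phase into the SMD (solvation model based on density) continuum model of toluene, at B3LYP-D3(BJ)/def2-SVP, in electronic energy: the two values count as about the same. How high is the climb, then? Keeping the structures of the saddle point and of the minima on both sides as B3LYP-D3(BJ)/def2-SVP gave them, the barrier in electronic energy above the reactant at its lowest located minimum in the gas phase is 36.5 kcal/mol at B3LYP-D3(BJ)/def2-SVP, 40.7 kcal/mol at M06-2X/6-31G(d), 37.9 kcal/mol at PBE0-D3(BJ)/def2-SVP, 43.4 kcal/mol at ωB97M-V/def2-TZVP and 43.1 kcal/mol at ωB97X-D/def2-TZVP. The blind forecast of 27.0 kcal/mol for the barrier in electronic energy above the reactant at its lowest located minimum at ωB97X-D/def2-TZVP//B3LYP-D3(BJ)/def2-SVP in the gas phase proved 16.1 kcal/mol too low.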